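Drawn as `C/[C:6](O)=[C:1](/N)[C:9](O)=[O:4]>>C[C:6]1(O)[O:4][C:9](O)=[C:1]1N`, the reactant carries a methyl group and a hydroxyl group on C6, an amino group on C1, and a hydroxyl group beside the doubly bonded O4 on C9. A class here gathers steps in which the same bonds change; in this step a carbon-oxygen bond forms, a carbon-carbon single bond becomes a double bond, a carbon-carbon double bond becomes a single bond and a carbon-oxygen double bond becomes a single bond; its fellow members are steps that start from one molecule, from a public data set, recomputed here. Of a structure only the changing bonds, and which of them have an atom in common, decide on membership; 9 non-hydrogen atoms is the largest member's size.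

What is the reactant's skeleton? It is an open chain: C6 is doubly bonded to C1, C1 is singly bonded to C9, and C9 is the carbon of a carboxyl group. Along this chain, O4 stands three bonds from C6.

Which bonds change? The new bond C6-O4 forms, joining the carbonyl oxygen to the carbon that bears the methyl group. C1-C6 drops to a single bond, C9-C1 rises to a double bond, and C9-O4 drops to a single bond.

What is new in the product? It holds a four-membered ring of three carbons and one oxygen, closed through O4. C6 is now a saturated ring carbon bearing the methyl group and the hydroxyl group, C9 is a ring carbon bearing a hydroxyl group, and C1 is a ring carbon bearing the amino group.

Barriers from the minimum at the reactant end of the path, in electronic energy, in the gas phase, on geometries optimised at B3LYP-D3(BJ)/def2-SVP.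

Between B3LYP/def2-SVP and B3LYP-D3(BJ)/def2-SVP this step's barrier moves by +0.5 kcal/mol: from 55.4 kcal/mol to 55.9 kcal/mol. Of its class 123 steps are computed alike: for them that move has a median of +0.3 kcal/mol, and eight of ten lie between -0.2 kcal/mol and +0.7 kcal/mol: this step lies inside that span. The class's median move is small, +0.3 kcal/mol, so it is the allowance that counts; for a next step of this class computed alike, add the class's median to its barrier at B3LYP/def2-SVP and allow 0.5 kcal/mol either way for the barrier at B3LYP-D3(BJ)/def2-SVP: in the class itself that held for eight of ten or more of the steps. Left as it stands, this step's 55.4 kcal/mol at B3LYP/def2-SVP lies 0.5 kcal/mol from its barrier at B3LYP-D3(BJ)/def2-SVP; adding the median gives 55.7 kcal/mol and leaves 0.2 kcal/mol: within the allowance. This step is one of the 123 steps counted.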